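Start with what stands on the atoms that react, and keep this drawing in front of you: `C[N+:4](=[CH2:6])[N-:7]C(=O)C(F)(F)F.CC[C:1]#[CH:8]>>CC[C:1]1=[CH:8][N:7](C(=O)C(F)(F)F)[N:4](C)[CH2:6]1`. What sits where? On the left, N4 carries a methyl group, a formal positive charge and a double bond to the methylene end C6. Its neighbour N7 has a formal negative charge and carries the trifluoroacetyl group. In the other molecule, C1 carries an ethyl group, and C8 is the terminal carbon with its hydrogen. What has to change? C6-C1 forms, N7-C8 forms, and C6-N4 drops to a single bond. The product is a five-membered ring, with a double bond between the two former alkyne carbons.

As drawn, from left to right, this step is a 1,3-dipolar cycloaddition of an azomethine imine to an alkyne.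

The saddle point and the minima on both sides were optimised at B3LYP-D3(BJ)/def2-SVP, and every other level you meet today is a single point on those geometries. Two questions are open. How high is the barrier at each level? And how far do the levels differ on this one saddle point?

The setting, unless another is named: electronic energy, B3LYP-D3(BJ)/def2-SVP, the gas phase, with a barrier measured from the separated molecules. The climb to the saddle point comes out as a barrier of 7.6 kcal/mol above the separated molecules, in electronic energy at B3LYP-D3(BJ)/def2-SVP in the gas phase. Now the single points, one functional after another. The next calculation gives a barrier of 14.9 kcal/mol above the separated molecules, in electronic energy at B3LYP/def2-SVP//B3LYP-D3(BJ)/def2-SVP in the gas phase. A new functional with a new basis set gives a barrier of 10.5 kcal/mol above the separated molecules, in electronic energy at M06-2X/6-31G(d)//B3LYP-D3(BJ)/def2-SVP in the gas phase.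

What about the whole step, from one side of the arrow to the other? Take the levels in the same order. You begin with a reaction energy of -60.6 kcal/mol between the separate, relaxed molecules of the two sides, in electronic energy at B3LYP-D3(BJ)/def2-SVP in the gas phase. Next stands a reaction energy of -53.2 kcal/mol between the separate, relaxed molecules of the two sides, in electronic energy at B3LYP/def2-SVP//B3LYP-D3(BJ)/def2-SVP in the gas phase. The last entry is a reaction energy of -62.5 kcal/mol between the separate, relaxed molecules of the two sides, in electronic energy at M06-2X/6-31G(d)//B3LYP-D3(BJ)/def2-SVP in the gas phase.

Now back to the barrier, and to the shifts against the geometry's own level. What does the dispersion term do? At B3LYP-D3(BJ)/def2-SVP, in electronic energy, the D3(BJ) dispersion term lowers the barrier, counted from the separated molecules, by 7.3 kcal/mol. And the remaining single point? With B3LYP-D3(BJ)/def2-SVP as the reference, M06-2X/6-31G(d)//B3LYP-D3(BJ)/def2-SVP gives a barrier, counted from the separated molecules, that is 2.9 kcal/mol higher, in electronic energy in the gas phase. Outside that comparison, ωB97M-V/def2-TZVP, which benchmarks usually find more accurate, gives this step a barrier of 13.5 kcal/mol and a reaction energy of -57.9 kcal/mol on the same geometries.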